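Reading `C1C[N+:8]([O-:3])=[CH:2]C1.FC(F)(F)[N:4]=[CH2:6]>>FC(F)(F)[N:4]1[C@@H:2]2CCC[N:8]2[O:3][CH2:6]1` from left to right, C2-N4 forms and O3-C6 forms, and no bond breaks as drawn. C2-N8 drops to a single bond, and N4-C6 drops to a single bond. O3 is attached to N8 on both sides of the arrow.

As drawn, from left to right, this step is a 1,3-dipolar cycloaddition of a nitrone to an imine.

What does the nitrone bring to the reacting atoms? The molecule `[O-:3][N+:8]1=[CH:2]CCC1` is a five-membered ring of N8, C2 and three methylene carbons. N8 carries a formal positive charge and is double-bonded to C2. It also bears O3, which carries a formal negative charge. C2 bears one hydrogen and a ring methylene group, and N8 bears a ring methylene group on its other side. The three atoms C2, N8 and O3 form the reacting unit of this partner.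

What does the imine bring? The molecule `[CH2:6]=[N:4]C(F)(F)F` has a double bond between N4 and C6. C6 is a methylene end, with two hydrogens and no other group. N4 bears the trifluoromethyl group, whose carbon holds three fluorines.

Which ends meet? C2, with its hydrogen and its ring methylene group, is joined to N4, the atom that bears the trifluoromethyl group. O3 is joined to C6, the methylene end.

What stands on the right of the arrow? The product `FC(F)(F)[N:4]1[CH2:6][O:3][N:8]2CCC[C@H:2]21` is neutral and has no formal charges. It has two five-membered rings that share N8 and C2. The old ring is still there, and the new ring runs through N4, C2, N8, O3 and C6. C2 is a stereocentre, bound to N4, N8, a ring methylene group and its hydrogen. N4 is bound to C2, C6 and the trifluoromethyl group. C6 now stands between O3 and N4.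

What shape does the step take on its way? At the saddle point the reacting atoms form a ring of five atoms, and the arrangement is endo.

At B3LYP-D3(BJ)/def2-SVP in the gas phase: electronic energies, counted from the complex of the two partners; a bond's progress is the share made of its change in Wiberg bond order between the path's two ends.

The barrier comes to 9.5 kcal/mol, the reaction energy to -11.9 kcal/mol.

The saddle point in numbers: C2-N4 2.22 Å (bond order 0.30) and O3-C6 1.69 Å (bond order 0.63).

On the mean the two forming bonds have come 46% of their way at the saddle point; the 39 steps of its class computed alike show a median of 44%, eight of ten between 39% and 47%: this step lies at the upper edge of that span, within a point of its end.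

Halved at the median of their reaction energies, -12.6 kcal/mol, these steps show a median of 43% at the saddle points of the more downhill half and of 46% in the other half: in this class the bonds have come less far at the saddle points of the more downhill steps; this step is of the less downhill half.

Three classes computed alike, in the order of their median reaction energies, each with that median and with the median of how far the bonds have come at its saddle points: a retro-Diels-Alder loss of dinitrogen from the bicyclic adduct of an azine and an alkene, 208 steps: -35.3 kcal/mol, 39%; this step's class, 39 steps: -12.6 kcal/mol, 44%; a Nazarov cyclisation, 48 steps: -4.2 kcal/mol, 43%.

Eight of ten or more of the steps of this step's class keep within 5 points of its median; allow for as much on a next step of the class; less far the more downhill that next step is.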